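`COC(=O)[CH:6]=[N+:1]=[N-:3].FC(F)(F)[C:5]#[CH:8]`

An ester group sits on C6 of the diazo compound `COC(=O)[CH:6]=[N+:1]=[N-:3]`, and a trifluoromethyl group sits on C5 of the alkyne `FC(F)(F)[C:5]#[CH:8]`. The reaction as drawn is `COC(=O)[CH:6]=[N+:1]=[N-:3].FC(F)(F)[C:5]#[CH:8]>>COC(=O)[C@@H:6]1[N:1]=[N:3][CH:8]=[C:5]1C(F)(F)F`. The step drawn here, read from left to right, is a 1,3-dipolar cycloaddition of a diazo compound to an alkyne. In the diazo compound, C6 carries one hydrogen and the methyl ester group, whose carbonyl carbon is bonded directly to C6. C6 is double-bonded to N1, and N1 is double-bonded to the terminal nitrogen N3; the drawing places a formal positive charge on N1 and a formal negative charge on N3. The chain of C6, N1 and N3 has three atoms, and its two ends, C6 and N3, are the atoms that take up new bonds. In the alkyne, C5 and C8 are joined by a triple bond. C5 bears the trifluoromethyl group, and C8 bears one hydrogen. Two bonds form in this step. C6-C5 forms, linking the carbon that bears the ester group to the carbon that bears the trifluoromethyl group. N3-C8 forms, linking the terminal nitrogen to the alkyne carbon that bears hydrogen. C6-N1 drops to a single bond. C5-C8, a triple bond in the alkyne, is a double bond in the product. At the saddle point, the reacting atoms form a ring of five atoms. New in the product is a five-membered ring with no formal charge on any atom; C6 is now a stereocentre bearing its hydrogen, the ester group, N1 and C5. B3LYP-D3(BJ)/def2-SVP for energies, geometries and harmonic frequencies alike, ideal gases at 298.15 K and 1 atm each; in this class two molecules meet at the saddle point, and barriers count from the separated molecules. A Gibbs free energy of activation adds to the electronic barrier the changes in zero-point energy, thermal enthalpy and, times minus the temperature, entropy. In electronic energy 10.1 kcal/mol, in free energy 23.1 kcal/mol: this reaction's correction comes to +13.0 kcal/mol. By itself the entropy term is +12.5 kcal/mol: two molecules that moved freely are one unit at the saddle point, and that motion is now vibration. Over 227 counted reactions of the class: a median of +12.8 kcal/mol, +11.6 kcal/mol to +14.4 kcal/mol for four in five; here it lies inside that range. What to try on a further reaction of the class: add 12.8 kcal/mol, allow a margin of 1.6 kcal/mol; at least four cases in five stayed inside that. Here: 10.1 kcal/mol plus 12.8 kcal/mol makes 22.9 kcal/mol, against 23.1 kcal/mol computed: 0.2 kcal/mol apart, inside the margin.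

How often such an estimate holds was counted on some computed cases of the class; for further cases it may hold less often.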